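`CCCCCCC#CC[C:6](CCl)=[O:1].[IrH+:4]<-1<-2<-3<-45(<-[NH2:5]CC[N:3]5S(=O)(C)=O)<-[cH-]5[cH]1[cH]4[cH]2[cH]53`

Two groups sit next to the metal in this step: hydride H4 on Ir4, and the amine N5 with its hydrogen H5. The partner is a ketone whose carbon C6 carries the oxygen O1, a chloromethyl group and a methylene that leads to an alkyne chain: `CCCCCCC#CC[C:6](CCl)=[O:1].[IrH+:4]<-1<-2<-3<-45(<-[NH2:5]CC[N:3]5S(=O)(C)=O)<-[cH-]5[cH]1[cH]4[cH]2[cH]53>>CCCCCCC#CC[C@H:6](CCl)[OH:1].[Ir+:4]<-1<-2<-3<-45(<-[cH-]6[cH]1[cH]4[cH]2[cH]36)[NH:5]CC[N:3]5S(C)(=O)=O`. The step is the reduction of a carbonyl group by an iridium hydride and the amine bound beside it. The ligands of Ir4 at the start include cyclopentadienyl and a mesylated ethylenediamine, and the charges drawn on the metal and on its ring cancel, and the complex is neutral. Geometries and energies stem from a neural network potential named OrbMol v2. In the drawing C6-H4 and O1-H5 form while Ir4-H4 and N5-H5 break. The two molecules form one complex at the start and at the end.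

The forecaster had the drawing, the kind of step, the method and a note on the starting form, and no number. The forecaster reasoned that the mesyl group drew density from the metal and made the proton on N5 fairly acidic, while leaving the hydride on Ir4 less eager to depart. It judged that the chloromethyl group and, more mildly, the propargylic methylene made C6 more electrophilic without adding much bulk. It assumed that O1 already held H5 by a hydrogen bond in the starting minimum, which helped the approach but also stabilised the reference. It pictured one concerted, asynchronous outer-sphere passage with the hydride leading and the proton lagging, over a small barrier. With the ketone activated, it placed the saddle point early, with the new bond to carbon still long and the bond to the metal stretched only a little. It reckoned that the bonds gained outweighed those lost, that nitrogen donation into the metal and a lingering hold of the alcohol on N5 helped the product, and it settled on a mildly exothermic step.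

Here is what the calculation found. Ir4-H4 is 1.59 Å in the reactant form and 1.93 Å at the saddle, and N5-H5 is 1.02 Å in the reactant form and 1.18 Å at the saddle. At the transition state the hydride lies nearer to carbon than to the metal but still bridges both, and the proton is on the move. No length is given for O1-H5 at the transition state, where the method is less certain. C6-H4 runs from 1.21 Å in the transition structure to 1.10 Å in the product form, and in the product form O1-H5 reads 0.98 Å. O1-C6 moves from 1.21 Å in the reactant form to 1.32 Å in the transition structure and to 1.41 Å in the product form. Ir4-N5 goes from 2.15 Å through 2.09 Å at the saddle to 1.97 Å, and Ir4-N3 is 2.04 Å at the saddle, against 2.09 Å in the reactant form and 1.99 Å in the product form. At the transition state the angle Ir4-H4-C6 comes to 155°. Two verdicts on the geometry follow. On C6-H4 at the transition state the forecaster said 1.60 Å, which is 0.39 Å too long, and on Ir4-H4 at the transition state the forecaster gave 1.69 Å, which is 0.24 Å too short.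

OrbMol v2 imitates ωB97M-V/def2-TZVPD; a small network taught at that level on similar steps corrected the electronic energies. Electronic energies hold no zero-point energy, while a hydrogen moves in this step. Energies are gas-phase electronic energy, counted from the starting form. The step takes a climb of 18.2 kcal/mol to the saddle point. The barrier is counted from one arrangement and conformer of the partners, and a lower one is not ruled out. The guess for the barrier, 8.0 kcal/mol, proved 10.2 kcal/mol too low. The second minimum sits 3.8 kcal/mol above the first, which leaves a return barrier of 14.4 kcal/mol. For end minus start the forecast was -5.0 kcal/mol, 8.8 kcal/mol too low.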